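Which groups sit on the reacting atoms of `C[C:7](C)=[C:2]=O.C[C:1]#[C:8]C>>C[C:7]1(C)[C:2](=O)[C:1](C)=[C:8]1C`? Two methyl groups stand on C7, one methyl group each on C1 and C8, and C2 carries the oxygen. As drawn, from left to right, this step is a [2+2] cycloaddition of a ketene with an alkyne to a cyclobutenone. What are the two molecules on the left? The ketene `C[C:7](C)=[C:2]=O` is a chain of C7, C2 and oxygen joined by two double bonds. The alkyne `C[C:1]#[C:8]C` is a four-carbon chain with its triple bond between C1 and C8. And on the right? There stands one molecule, the cyclobutenone `C[C:1]1=[C:8](C)[C:7](C)(C)[C:2]1=O`, with a ring of four carbon atoms. Which bonds are new there? C7-C8 forms and C2-C1 forms, and these two bonds tie the ketene to the alkyne. What becomes of the multiple bonds between the reacting atoms? C7-C2 drops to a single bond. C1-C8, a triple bond on the left, is a double bond on the right. C7 now has four carbon neighbours: its two methyl groups, C2 and C8. Electronic energies in the gas phase are used throughout; one set of geometries, optimised at B3LYP-D3(BJ)/def2-SVP, serves both levels; reaction energies are differences between the separate, relaxed molecules of the two sides. The reaction energy of this step is -39.0 kcal/mol at B3LYP/def2-SVP, -46.0 kcal/mol at B3LYP-D3(BJ)/def2-SVP: the reaction energy shifts by -7.0 kcal/mol. Within the class, over 76 counted steps, the median shift is -5.5 kcal/mol and eight of ten fall between -7.5 kcal/mol and -4.1 kcal/mol; this step is among those counted and lies inside that span. For a further step of this class, the class's rule gives that step's reaction energy at B3LYP-D3(BJ)/def2-SVP as the one at B3LYP/def2-SVP less 5.5 kcal/mol, allowing 2.0 kcal/mol (how far that span reaches from its median); the margin is on the shift between the two levels alone, not on how accurate either level is. On this step: -39.0 kcal/mol less 5.5 kcal/mol gives -44.5 kcal/mol, against -46.0 kcal/mol at B3LYP-D3(BJ)/def2-SVP; the two values lie 1.5 kcal/mol apart, inside the margin.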